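I begin with what the forecaster could see. It had the two drawn molecules, the bonds that change, the level and the medium. It had no number of the calculation.

I read the structures myself. Partner A is `[H]/N=[C:6](/N)[CH2:1][CH:3]=[O:9]`, which bears C1, C3, C6 and O9, and partner B is `C[OH:2]`, which bears O2 and H2. In partner A the methylene carbon C1 stands between the amidine carbon C6 and the aldehyde carbon C3. In the product `[H]/N=[C:6](/N)[CH:3]([OH:9])[CH2:1][O:2]C` C6 is joined to C3. The methoxy oxygen O2 is joined to C1. O9 carries the former H2. That means C3-C6 forms, C1-O2 forms and O9-H2 forms. C1-C6 breaks and O2-H2 breaks. The whole step is `[H]/N=[C:6](/N)[CH2:1][CH:3]=[O:9].C[OH:2]>>[H]/N=[C:6](/N)[CH:3]([OH:9])[CH2:1][O:2]C`.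

Now the forecaster's line of thought. The forecaster pictured a shift of C6 from C1 to C3 coupled to attack of O2 on C1 and a handover of H2. It reasoned that no group leaves beforehand, so that all changes would have to pass through one cyclic array. It expected this to be costly in a neutral molecule. The forecaster thought that C1-C6 would have to stretch before C3-C6 gave anything back. It judged the methanol oxygen a weak nucleophile toward a saturated carbon. The amidine nitrogens and the proton relay were expected to help without offsetting the cost. The barrier guess would follow from that. The forecaster pictured C6 bridging C1 and C3 at the saddle point. It expected O2 to be still distant from C1, since it thought that oxygen attack would trail the carbon shift. It assumed an even transfer of bond order overall, so it guessed a central transition state.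

Now I turn to the calculation. I take geometry before energy. At the saddle point the reacting atoms form a ring of six atoms. The migrating carbon comes up with C3-C6 at 1.75 Å at the transition state. The forecast of 2.10 Å for C3-C6 was 0.35 Å too long. The oxygen contact is next, and the optimised structure has C1-O2 at 2.16 Å. On that distance, the forecast of 2.00 Å for C1-O2 was 0.16 Å too short. The bond being given up stands as C1-C6 at 2.16 Å, and the proton keeps O2-H2 at 1.02 Å.

I need a convention before any energy: energies are given in electronic energy at ωB97M-V/def2-TZVP//B3LYP-D3(BJ)/def2-SVP in the gas phase, unless something else is named, and a barrier is counted from the separated molecules. I check the spread over methods: with the saddle point and the minima on both sides kept as optimised at B3LYP-D3(BJ)/def2-SVP, the barrier in electronic energy above the separated molecules in the gas phase comes to 56.8 kcal/mol at B3LYP-D3(BJ)/def2-SVP, 63.0 kcal/mol at M06-2X/def2-TZVP and 62.8 kcal/mol at ωB97M-V/def2-TZVP. The value I commit to is a 62.8 kcal/mol barrier in electronic energy above the separated molecules at ωB97M-V/def2-TZVP//B3LYP-D3(BJ)/def2-SVP in the gas phase. As to the height, the blind forecast of 58.0 kcal/mol for the barrier in electronic energy above the separated molecules at ωB97M-V/def2-TZVP//B3LYP-D3(BJ)/def2-SVP in the gas phase was 4.8 kcal/mol too low.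

What remains is how far the bonds have come. One note on definitions: the charges are IAO charges and the bond orders are of Wiberg's kind, in the IAO basis, at B3LYP-D3(BJ)/def2-SVP. For the carbon shift, C1-C6 has made 75% of its change in bond order at the transition state, and C3-C6 has made 61% of its change in bond order. For the oxygen, C1-O2 has made 28% of its change in bond order. For the proton, O9-H2 has made 13% of its change in bond order. Over the whole set, the several forming and breaking bonds have made 38% of their change in bond order on average. Concerning the place of the saddle point on the path, the blind forecast that the transition state would be central does not hold: this is an early transition state.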